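The reacting atoms of both partners can be read off their structures. In the nitrile oxide `CC[C:5]#[N+:1][O-:4]` an ethyl group sits on C5, which is joined by a triple bond to N1; N1 bears the formal positive charge, and O4, its other neighbour, bears the formal negative charge. In the alkene `COC(=O)[C:2](F)=[CH2:3]` C2 carries a fluorine atom and the methyl ester group, while C3 is an unsubstituted methylene end. The chain C5, N1, O4 has C5 and O4 as its ends, and the alkene offers C2 and C3, so a ring can close across the two partners. The reaction as drawn is `CC[C:5]#[N+:1][O-:4].COC(=O)[C:2](F)=[CH2:3]>>CC[C:5]1=[N:1][O:4][C@:2](F)(C(=O)OC)[CH2:3]1`. Each end of the chain meets one alkene carbon: C5 bonds to the methylene carbon C3, and O4 bonds to C2, the carbon with the fluorine atom and the ester group. C5-C3 forms and O4-C2 forms in the same step, so two new bonds appear, and no bond breaks as drawn. C3-C2 drops to a single bond, and C5-N1 drops to a double bond. The product `CC[C:5]1=[N:1][O:4][C@:2](F)(C(=O)OC)[CH2:3]1` is a ring of five atoms, with C5, N1, O4, C2 and C3 in that order around it, and it bears no formal charges. The ethyl group stays on C5, and C3 is now a methylene link between C5 and C2. C2 ends up with four different neighbours: O4, C3, the fluorine atom and the ester carbon. At the saddle point the reacting atoms form a ring of five atoms, and the ester carbonyl group is s-cis to the reacting C3-C2 double bond. No structure was relaxed in a solvent: each number there rests on single points at the gas-phase geometries and is set against the gas phase; energies are electronic, at B3LYP-D3(BJ)/def2-SVP, the barrier counted from the complex of the two partners; 0.5 kcal/mol or less counts as about the same. For this ring closure the calculation finds a barrier of 14.6 kcal/mol in the gas phase. With the conductor-like model, acetonitrile lowers the barrier by 1.5 kcal/mol; toluene lowers it by 0.8 kcal/mol. With SMD, acetonitrile lowers the barrier by 1.8 kcal/mol; toluene lowers it by 0.9 kcal/mol. The conductor-like model and SMD lie within 0.5 kcal/mol of each other in the barrier, for each solvent. The charges are IAO charges. The labelled atoms are C5, N1 and O4 of the nitrile oxide and C2 and C3 of the alkene; at them C5-C3 and O4-C2 form, C3-C2 drops to a single bond and C5-N1 drops to a double bond. Signs aside, the labelled atoms bear about as much charge at the transition state as at the reactant end of the path. Of every 100 steps computed alike whose labelled atoms bear about as much charge, signs aside, at the transition state, acetonitrile in the conductor-like model lowers the barrier in 51, leaves it about the same in 33 and raises it in 16: this step is one of the 51 with the lower barrier; in SMD acetonitrile lowers this step's barrier.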